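`Clc1ccccc1/[CH:4]=[CH:3]\[CH2:2][O:8][CH:1]=[CH2:7]`

How does this ether rearrange, and how high is its barrier?

Begin with the reaction as drawn, where C7-C4 forms and O8-C2 breaks: `Clc1ccccc1/[CH:4]=[CH:3]\[CH2:2][O:8][CH:1]=[CH2:7]>>Clc1ccccc1[C@H:4]([CH2:7][CH:1]=[O:8])[CH:3]=[CH2:2]`. Now read the left side slowly. In `Clc1ccccc1/[CH:4]=[CH:3]\[CH2:2][O:8][CH:1]=[CH2:7]` the oxygen O8 holds two carbon arms. One arm is short: C1 is bonded to O8 and carries a double bond to the terminal methylene C7. The other arm starts at the methylene C2 on O8, runs on to C3, and ends in a double bond from C3 to C4. C4 carries a benzene ring with a chlorine on the ring carbon next to the point of attachment.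

Walk along the chain from one end and you meet C7, C1, O8, C2, C3 and C4, six atoms in sequence with a double bond at each end. The two end atoms, C7 and C4, are the ones that become joined. The oxygen stays on C1 and parts from C2. Redraw the remaining bonds and four others change: C1-O8 rises to a double bond, C2-C3 rises to a double bond, C7-C1 drops to a single bond, and C3-C4 drops to a single bond.

The product `[CH2:2]=[CH:3][C@@H:4]([CH2:7][CH:1]=[O:8])c1ccccc1Cl` is an aldehyde: O8 is doubly bonded to C1, C1 is bonded to the methylene C7, and C7 is bonded to C4. C4 now holds four different groups: a hydrogen, the chlorinated ring, C7, and a vinyl group made of C3 and the terminal methylene C2. A chain that ran through oxygen has become a chain that runs through carbon. At the saddle point the reacting atoms form a ring of six atoms, in a chair.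

No structure was relaxed in a solvent: each number there rests on single points at the gas-phase geometries and is set against the gas phase; energies are electronic, at B3LYP-D3(BJ)/def2-SVP, the barrier counted from the minimum at the reactant end of the path; 0.5 kcal/mol or less counts as about the same. The calculation gives the rearrangement a barrier of 27.2 kcal/mol in the gas phase. Acetonitrile lowers the barrier by 0.6 kcal/mol in the conductor-like model and raises it by 0.1 kcal/mol in SMD: the second counts as about the same as in the gas phase. Toluene lowers the barrier by 0.3 kcal/mol in the conductor-like model and raises it by 0.1 kcal/mol in SMD: both count as about the same as in the gas phase. Acetonitrile and toluene leave the barrier about where the other does, 0.3 kcal/mol apart, both in the conductor-like model. By charge is meant the IAO charge. The labelled atoms, as drawn, are the six chain atoms C1, C2, C3, C4, C7 and O8, and at them C7-C4 forms, O8-C2 breaks, C1-O8 and C2-C3 rise to double bonds, and C7-C1 and C3-C4 drop to single bonds. Signs aside, the labelled atoms bear 0.16 e more charge at the transition state than at the reactant end of the path. Of every 100 steps computed alike whose labelled atoms bear over 0.10 e more charge, signs aside, at the transition state, acetonitrile in the conductor-like model lowers the barrier in 64, leaves it about the same in 20 and raises it in 16: this step is one of the 64 with the lower barrier; in SMD acetonitrile leaves this step's barrier about the same.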